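`c1coc([C:1](=[O:5])[SiH3:3])n1`

Three groups sit on the reacting carbon C1 of the reactant: the oxygen O5, joined to it by a double bond; a silyl group, whose silicon Si3 carries three hydrogens; and a five-membered ring of three carbons, one oxygen and one nitrogen. The ring is attached to C1 through its carbon that lies between the ring oxygen and the ring nitrogen. The reaction as drawn is `c1coc([C:1](=[O:5])[SiH3:3])n1>>c1coc([C:1][O:5][SiH3:3])n1`. The step drawn here, read from left to right, is a 1,2-shift of silicon from carbon to oxygen in an acylsilane.

In the reactant, `[O:5]=[C:1]([SiH3:3])c1ncco1`, the oxygen O5 is terminal and has C1 as its one neighbour. Si3 stands one bond away from C1 and two bonds away from O5. The three atoms C1, O5 and Si3 carry every change in the drawing: one bond forms, one bond breaks, and one bond changes its order. The bond Si3-C1 breaks. The bond Si3-O5 forms. The bond C1-O5 drops to a single bond. The three hydrogens on silicon and all the ring atoms keep their connections, and neither side of the drawing holds a formal charge.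

The product, `[SiH3:3][O:5][C:1]c1ncco1`, has a new silicon-oxygen link, Si3-O5, which makes O5 a bridge between C1 and Si3. C1 now bears just two groups, O5 and the ring, and is drawn as a carbene carbon with no hydrogen on it.

Geometries from B3LYP-D3(BJ)/def2-SVP; on them electronic energies in the gas phase, barriers from the reactant at its lowest located minimum. 38.4 kcal/mol at B3LYP/def2-SVP, 39.4 kcal/mol at B3LYP-D3(BJ)/def2-SVP: this step's barrier moves by +1.0 kcal/mol between the two. Eight of ten of the 77 steps of its class computed alike show a move between +0.6 kcal/mol and +2.1 kcal/mol, with a median of +1.4 kcal/mol: this step lies inside that span. A next step of this class computed alike: its barrier at B3LYP/def2-SVP plus the class's median, give or take 0.8 kcal/mol, is what to expect at B3LYP-D3(BJ)/def2-SVP: it held in eight of ten or more of these steps. For this step the sum is 39.8 kcal/mol and the barrier at B3LYP-D3(BJ)/def2-SVP 39.4 kcal/mol: 0.4 kcal/mol apart, within the allowance; taken as it is, the barrier at B3LYP/def2-SVP misses that at B3LYP-D3(BJ)/def2-SVP by 1.0 kcal/mol; this step is one of the 77 steps counted.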